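Notes to self. The bonds to make and break come straight off `CSC(=S)O[C@H](C)[CH2:5][CH2:1][O:7][C:9](C)=[O:2]>>CSC(=S)O[C@H](C)[CH:5]=[CH2:1].C[C:9](=[O:7])[OH:2]`: H5-O2 forms, H5-C5 and C1-O7 break. As drawn, from left to right, this step is an ester pyrolysis (syn elimination of an acid from a carboxylic or carbonic ester).

The left side is one molecule, `CSC(=S)O[C@H](C)[CH2:5][CH2:1][O:7][C:9](C)=[O:2]`, a four-carbon chain carrying two ester groups. C1 is a methylene end bearing the acetate oxygen O7. O7 is joined to C9, the carbonyl carbon, and C9 carries a methyl group and the doubly bonded O2. C5 is the neighbouring methylene, with H5 as one of its two hydrogens. Its other neighbour is the stereocentre, which holds a methyl group, a hydrogen and the oxygen of the methyl dithiocarbonate group.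

The right side has two molecules. One is the alkene `[CH2:1]=[CH:5][C@@H](C)OC(=S)SC`, where C5-C1 rises to a double bond and gives a vinyl group on that stereocentre. The other is acetic acid, `C[C:9](=[O:7])[OH:2]`: H5 passes from C5 to O2, C9-O2 drops to a single bond, and O7-C9 rises to a double bond.

By reaction energy is meant the difference between the separate, relaxed molecules of the two sides; the energies are electronic, in the gas phase; both levels are run on one set of geometries, from B3LYP-D3(BJ)/def2-SVP. This step's reaction energy is 23.9 kcal/mol at B3LYP-D3(BJ)/def2-SVP and 19.4 kcal/mol at ωB97M-V/def2-TZVP; the shift is -4.5 kcal/mol. Within the class, over 220 counted steps, the median shift is -2.0 kcal/mol and eight of ten fall between -3.3 kcal/mol and -0.9 kcal/mol; this step, one of those counted, lies under that span. Given a further step of the class, take 2.0 kcal/mol off the value at B3LYP-D3(BJ)/def2-SVP, and the result estimates that step's reaction energy at ωB97M-V/def2-TZVP, allowing 1.3 kcal/mol (how far that span reaches from its median); that margin is on the change of level alone. On this step: 23.9 kcal/mol less 2.0 kcal/mol gives 21.9 kcal/mol, where ωB97M-V/def2-TZVP gives 19.4 kcal/mol, a gap of 2.5 kcal/mol, outside the margin.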